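`[CH:1]#[N+:2][CH2-:8].FC[C:7]#[CH:9]>>FC[C:7]1=[CH:9][CH:1]=[N:2][CH2:8]1`

`c1ccc([C:1]#[N+:2][CH2-:8])cc1.FC[C:7]#[CH:9]>>FC[C:7]1=[CH:9][C:1](c2ccccc2)=[N:2][CH2:8]1`

Read from left to right, both reactions drawn here are of one class: each is a 1,3-dipolar cycloaddition of a nitrile ylide to an alkyne.

The hydrogen member and the phenyl member share one alkyne, a terminal triple bond between C7 and C9, with a fluoromethyl group on C7 and a hydrogen on C9. They also share the reacting frame of the ylide: a three-atom chain in which C1 is triple-bonded to N2 and N2 is singly bonded to the methylene end C8, with a formal positive charge on N2 and a formal negative charge on C8. Two bonds form in each reaction: C1-C9 joins one end of the ylide to the terminal carbon of the alkyne, and C8-C7 joins the methylene end to the internal alkyne carbon. No bond breaks as drawn. C7-C9 is a triple bond in the alkyne and a double bond in the product, and the triple bond of the ylide likewise ends as a double bond. The one group that differs stands on C1: a hydrogen in the hydrogen member, a phenyl ring in the phenyl member. C1 is an atom that gains a bond, so the group sits directly on a reacting atom. Each product holds a five-membered ring of four carbons and one nitrogen. In it the methylene carbon C8 stands between N2 and C7, and C9 links C7 to C1.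

For either member a barrier is the height above the separated molecules; at 1.0 kcal/mol or less a gap counts as too close to call; each structure is optimised at B3LYP-D3(BJ)/def2-SVP, and the harmonic frequencies are computed on it at the same level; every barrier below is computed at B3LYP-D3(BJ)/def2-SVP in the gas phase; the free energies are for 298.15 K, each molecule taken as an ideal gas at 1 atm; the free energy, unlike the electronic energy, counts that two separate molecules give up free motion to reach one saddle point. In electronic energy the barrier is 4.1 kcal/mol for the hydrogen member and 2.6 kcal/mol for the phenyl member; the gap is 1.5 kcal/mol, and the lower barrier is the phenyl member's. The hydrogen member comes to a barrier of 16.3 kcal/mol in free energy, the phenyl member to one of 14.8 kcal/mol; the phenyl member's is the lower by 1.5 kcal/mol. From electronic energy to free energy the hydrogen member's barrier moves by +12.2 kcal/mol and the phenyl member's by +12.2 kcal/mol: taken as the phenyl member's barrier less the hydrogen member's, the gap is -1.5 kcal/mol before the change and after, the same to the tenth. Taking the counted pairs of the class together, 164 pairs of 191 reactions, the same change of the kind of energy moves a barrier by 12.4 kcal/mol in the median and a pair's gap by 0.5 kcal/mol, sizes without sign; eight of ten gaps move by 1.1 kcal/mol or less; of the 113 pairs whose gap is called in electronic energy, the order in free energy is the same in 100, the reverse in 1 and too close to call in 12; the count takes in this pair too. For a further pair of this class, the gap in electronic energy carries over to free energy as it is, within 1.1 kcal/mol in eight cases of ten; the barriers themselves move at least twice as far: 12.4 kcal/mol in the median against 0.5 kcal/mol; these numbers are on the change of the kind of energy alone, not on how true the harmonic treatment is. Here the gap moves by 0.0 kcal/mol, which is within the allowance of 1.1 kcal/mol; the phenyl member has the lower barrier in electronic energy and in free energy alike: the order holds.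

How often such an estimate holds was counted on some computed cases of the class; for further cases it may hold less often.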